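Bonds to break and make in `COC(=O)[C:3]1=[C:5](OC(C)=O)[CH2:6][C:1](=O)[O:4][CH2:8]1>>COC(=O)[C:3]([C:5](OC(C)=O)=[CH2:6])=[CH2:8].O=[C:1]=[O:4]`: C6-C1 and C8-O4 break, C6-C5, C3-C8 and O4-C1 each rise to a double bond, and C5-C3 drops to a single bond. The step drawn here, read from left to right, is a retro-hetero-Diels-Alder loss of carbon dioxide from a 3,6-dihydro-2-pyranone to a diene.

The reactant `COC(=O)[C:3]1=[C:5](OC(C)=O)[CH2:6][C:1](=O)[O:4][CH2:8]1` is one six-membered ring of five carbons and one oxygen. Going round it, the order is C1, O4, C8, C3, C5, C6, and back to C1. C1 is the ester carbon of the ring: it carries a carbonyl oxygen outside the ring and is bonded to O4 and to C6. O4 is the ring oxygen, bonded to C1 and to C8. C8 is a methylene carbon with two hydrogens, lying between O4 and C3. C3 bears no hydrogen; it carries a methyl ester group, attached through the ester's carbonyl carbon, and shares the one carbon-carbon double bond of the ring with C5. C5 bears no hydrogen either; it carries an acetoxy group, attached through its oxygen. C6 is the other methylene carbon, lying between C5 and C1.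

Cutting C6-C1 and C8-O4 splits the ring into two parts: C1 with O4, and the four-carbon run C6, C5, C3, C8. The ester group on C3 and the acetoxy group on C5 stay where they are.

On the product side the ring is gone. C1 leaves with its two oxygens as `O=C=O`, and the four-carbon run is now the diene `[CH2:6]=[C:5](OC(C)=O)[C:3](=[CH2:8])C(=O)OC`, with C6 and C8 as its methylene ends.

Geometries from B3LYP-D3(BJ)/def2-SVP; on them electronic energies in the gas phase, barriers from the reactant at its lowest located minimum. This step's barrier reads 40.9 kcal/mol at B3LYP/def2-SVP and 39.4 kcal/mol at B3LYP-D3(BJ)/def2-SVP, a move by -1.5 kcal/mol. For that change the class's median is -1.0 kcal/mol over 476 steps computed alike; eight of ten lie between -1.7 kcal/mol and -0.1 kcal/mol; this step lies inside that span. A next step of this class computed alike: its barrier at B3LYP/def2-SVP plus the class's median, give or take 0.9 kcal/mol, is what to expect at B3LYP-D3(BJ)/def2-SVP: it held in eight of ten or more of these steps. For this step the sum is 39.9 kcal/mol and the barrier at B3LYP-D3(BJ)/def2-SVP 39.4 kcal/mol: 0.5 kcal/mol apart, within the allowance.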